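Which groups sit on the reacting atoms of `C[CH:9]=[C:1]=O.C1CO[CH:8]=[CH:5]C1>>C[C@@H:9]1[C:1](=O)[C@H:5]2CCCO[C@@H:8]12`? C9 carries a methyl group and a hydrogen, and C1 carries only its oxygen beside C9. In the other molecule, C8 bears the ring oxygen and a hydrogen, while C5 bears a ring methylene group and a hydrogen. As drawn, from left to right, this step is a [2+2] cycloaddition of a ketene with an alkene to a cyclobutanone.

What are the molecules on the two sides? On the left stand two. `CC=C=O` is a ketene with the methyl group on its terminal carbon. `[CH:5]1=[CH:8]OCCC1` is a six-membered ring of five carbons and one oxygen, with its one double bond between C8 and C5. On the right stands one molecule, `C[C@@H:9]1[C:1](=O)[C@H:5]2CCCO[C@@H:8]12`: a four-membered ring ketone fused to a six-membered ring that contains the oxygen. The two rings share the bond between C5 and C8.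

Which bonds are new, and which are gone? C9-C8 is a new bond, and C1-C5 is a new bond. No bond breaks: C9-C1 drops to a single bond, and C5-C8 drops to a single bond.

How do the reacting atoms stand in the product? The ketone carbon C1 lies between C9 and C5 in the four-membered ring, and the methyl-bearing C9 lies beside the oxygen-bearing C8. The product is drawn with a defined configuration at C9, C5 and C8.

Reaction energies are differences between the separate, relaxed molecules of the two sides; the geometries come from B3LYP-D3(BJ)/def2-SVP and stay the same at both levels; electronic energies in the gas phase are used throughout. At B3LYP/def2-SVP this step's reaction energy is -18.2 kcal/mol; at B3LYP-D3(BJ)/def2-SVP it is -24.6 kcal/mol: the reaction energy shifts by -6.4 kcal/mol. Among the 85 steps counted for this class, the same change of level shifts the reaction energy by -6.2 kcal/mol in the median, by -7.5 kcal/mol to -5.0 kcal/mol in eight of ten; among those counted, this step lies inside that span. As to a further step of the class, the class's rule gives its reaction energy at B3LYP-D3(BJ)/def2-SVP as the one at B3LYP/def2-SVP less 6.2 kcal/mol, with a margin of 1.3 kcal/mol, as far as that span reaches from the median; the margin tells how well the one level can stand in for the other in this class, not how accurate either is. This step by the rule: -18.2 kcal/mol less 6.2 kcal/mol comes to -24.4 kcal/mol, where B3LYP-D3(BJ)/def2-SVP gives -24.6 kcal/mol, a gap of 0.2 kcal/mol, inside the margin.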